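Take the bonds you have to make and break in `CO[C:5](=[CH2:4])[CH2:3][N+:7](C)(C)[O-:6]>>CO[C:5]([CH2:4][O:6][N:7](C)C)=[CH2:3]`: C4-O6 forms and C3-N7 breaks. The step drawn here, read from left to right, is a [2,3]-Meisenheimer rearrangement of an allylic amine oxide. What is the reactant? It is a neutral molecule with formal charges on two neighbouring atoms: N7 is positive and bears two methyl groups, and O6, bonded to N7 alone, is negative. N7 is also bonded to the methylene carbon C3. C3 is joined to C5, and C5 bears a methoxy group and a double bond to the terminal methylene carbon C4. And the product? It carries no formal charges. O6 now links C4 and N7, C4-C5 drops to a single bond, and C5-C3 rises to a double bond, which makes C3 the terminal methylene carbon. The class here is one where one molecule passes through the saddle point; the barriers stand above the reactant at its lowest located minimum, and B3LYP-D3(BJ)/def2-SVP, gas phase, supplied energies, geometries and harmonic frequencies. Vibrations keep half a quantum each even at absolute zero: the zero-point energy; its change on the way to the saddle point goes into the barrier. This step's barrier is 15.0 kcal/mol in electronic energy and 13.0 kcal/mol with zero-point energy: a correction of -2.0 kcal/mol. A median correction of -1.5 kcal/mol comes from 91 counted steps of the class; the range -1.9 kcal/mol to -0.9 kcal/mol covers four of five; the step told here lies under that range. The class's lesson for a further step: electronic barrier less 1.5 kcal/mol for the barrier with zero-point energy; a margin of 0.6 kcal/mol covered at least four in five counted steps. Here: 15.0 kcal/mol less 1.5 kcal/mol leaves 13.5 kcal/mol, against 13.0 kcal/mol computed: 0.5 kcal/mol apart, inside the margin; the margin is the longer of that range's two sides from the median, so a step beyond the end nearer the median can still lie inside it. On the same geometries the more reliable ωB97M-V/def2-TZVP gives this step an electronic barrier of 27.7 kcal/mol.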